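At the transition state of this step, which silicon holds the hydrogen? Let us put the step on the board and read it from left to right: `Cl[Si:6]Cl.CCC[SiH:4](C)C>>CCC[Si:4](C)(C)[SiH:6](Cl)Cl`.

As drawn, from left to right, this step is an insertion of a silylene into the Si-H bond of a hydrosilane. Partner A is `Cl[Si:6]Cl`, which bears Si6, and partner B is `CCC[SiH:4](C)C`, which bears H4 and Si4.

We start with what the drawing tells us. As drawn, Si6 has two bonds, both to chlorine, and in the product it has four. Si4 carries a propyl chain, two methyl groups and H4, and it keeps its chain and both methyl groups through the step. That leaves three bonds to watch. Si6-Si4 forms, Si6-H4 forms and Si4-H4 breaks. All three run among the same three atoms, Si4, Si6 and H4, and the bonds to chlorine stay as they are. Where does H4 stand once Si6 has come up to Si4? Which partner hands over electrons, and which one pays for the change of shape? How high is the pass, and where does the step end?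

Let us take the contact between the two silicon atoms. The optimised transition state has Si6-Si4 at 2.43 Å at the transition state, and beside it stands Si6-Si4 at 2.36 Å at the product end of the path. Now our hydrogen. Si4-H4 at the transition state, 1.86 Å, is longer than Si6-H4, 1.64 Å. The two ends of the path frame those values, with Si4-H4 at 1.54 Å at the reactant end of the path and Si6-H4 at 1.49 Å at the product end of the path. What moves at the saddle point? The calculation has a single imaginary frequency of 398i cm-1, and Si4-H4 makes up 87% of the stretching of the three forming and breaking bonds in the imaginary mode.

Next we need a yardstick for the bonds: bond orders are Wiberg bond orders in the IAO basis and charges are IAO charges, at B3LYP-D3(BJ)/def2-SVP. The transition state carries Si6-Si4 with a bond order of 0.59 at the transition state, Si6-H4 with a bond order of 0.67 and Si4-H4 with a bond order of 0.26. For the two bonds at H4, Si6-H4 and Si4-H4 are about equally far along at the transition state. Where does that place the saddle point between the two ends? The three forming and breaking bonds have made 63% of their change in bond order on average at the transition state, and this is a late transition state. Does the path pause anywhere on the way? The path has a single stage.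

Which way do the electrons go? Partner B has given up 0.22 e of charge at the transition state, and partner A has taken up 0.22 e of charge at the transition state.

Now we turn to energies, and we agree on how to read them. Unless the sentence names something else, read every energy as electronic energy at ωB97M-V/def2-TZVP on geometries from B3LYP-D3(BJ)/def2-SVP in the gas phase and every barrier as measured from the separated molecules. What does it cost to bend each partner into shape? The electronic distortion energy of partner A at B3LYP-D3(BJ)/def2-SVP in the gas phase, 0.6 kcal/mol, is smaller than that of partner B, 31.1 kcal/mol. Against that cost stands an electronic interaction energy of -21.0 kcal/mol between the two distorted partners at the transition state at B3LYP-D3(BJ)/def2-SVP in the gas phase.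

How high is the pass, then? The calculation gives a 12.4 kcal/mol barrier at ωB97M-V/def2-TZVP//B3LYP-D3(BJ)/def2-SVP in the gas phase, in electronic energy, above the separated molecules. And where does the step end? The step closes with a -33.8 kcal/mol reaction energy at ωB97M-V/def2-TZVP//B3LYP-D3(BJ)/def2-SVP in the gas phase, in electronic energy, between the separate, relaxed molecules of the two sides.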